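`[CH:2]#[N+:7][S-:6].COC(=O)O[CH:4]=[C:5](C)C`

Student: How do these two molecules join into one ring, and how high is the climb on the way?

Tutor: Start with the bonds. Two bonds have to be made, C2-C5 and S6-C4, and no pair of bonded atoms comes apart. Here is the step as drawn: `[CH:2]#[N+:7][S-:6].COC(=O)O[CH:4]=[C:5](C)C>>COC(=O)O[C@H:4]1[S:6][N:7]=[CH:2][C:5]1(C)C`. The step drawn here, read from left to right, is a 1,3-dipolar cycloaddition of a nitrile sulfide to an alkene.

Take the left-hand molecule atom by atom. C2 carries one hydrogen and is joined to N7 by a triple bond. N7 bears the formal plus charge, and S6, bonded to N7, bears the formal minus charge. So C2 and S6 are the two ends of a chain of three atoms. In the alkene, C4 holds a hydrogen and the oxygen of the carbonate group, C5 holds two methyl groups, and these two carbons share a double bond.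

Now read the right-hand side. C2 goes to C5, the carbon with the methyl groups, and S6 goes to C4, the carbon with the oxygen. The drawn product has a five-membered ring of one sulfur, one nitrogen and three carbons. C5-C4 drops to a single bond, and C2-N7 is drawn double there, where it was drawn triple on the left. The two methyl groups stay on C5, and the carbonate group stays on C4, which now has four different neighbours: S6, C5, the oxygen and a hydrogen.

Now to the numbers. Energies are given in electronic energy at B3LYP-D3(BJ)/def2-SVP in the gas phase, unless something else is named, and a barrier is counted from the complex of the two partners. Likewise, by bond order is meant the Wiberg bond order in the IAO basis. The path runs in one stage.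

Where does the transition state lie? The transition state comes at 26% of the stretch of the path in which the bonds change. How far have the bonds come there? Judged by how far the bond changes have come at the transition state, 27% on average (under 40% early, over 60% late), the transition state is early; the per cent of the stretch says where it lies on the way, which is another measure.

At that transition state, look at C2-C5 and S6-C4. 26% into the stretch of the path in which the bonds change, the electronic energy at B3LYP-D3(BJ)/def2-SVP in the gas phase stands at 13.0 kcal/mol above the complex of the two partners; C2-C5 is 2.19 Å long (bond order 0.30), S6-C4 is 2.89 Å long (0.22).

How high is the barrier? For this step the climb comes out as a barrier of 13.0 kcal/mol in electronic energy above the complex of the two partners at B3LYP-D3(BJ)/def2-SVP in the gas phase. Beside it stands a barrier of 16.3 kcal/mol in electronic energy above the complex of the two partners at ωB97M-V/def2-TZVP//B3LYP-D3(BJ)/def2-SVP in the gas phase.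

Then take C2-C5 and S6-C4 once more. 77% into the stretch of the path in which the bonds change, the electronic energy at B3LYP-D3(BJ)/def2-SVP in the gas phase stands at 14.7 kcal/mol below the complex of the two partners; C2-C5 is 1.56 Å long (bond order 0.92), S6-C4 is 2.38 Å long (0.74). At 77% of that stretch the path is not yet at its end: the energy there lies 22.6 kcal/mol above the minimum at the product end of the path. The step comes with a reaction energy of -37.3 kcal/mol in electronic energy between the minima at the two ends of the path at B3LYP-D3(BJ)/def2-SVP in the gas phase. With the geometries unchanged, a better level, ωB97M-V/def2-TZVP, gives this step a reaction energy of -47.9 kcal/mol.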